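Start with the groups that sit on the reacting atoms in `CC[C:8](CC(=O)C(F)(F)F)([CH2:6]C)[S@@:1](C)=[O:7]>>CC/[C:8](CC(=O)C(F)(F)F)=[CH:6]/C.C[S:1][OH:7]`. The step drawn here, read from left to right, is a sulfoxide syn elimination.

What does C8 carry in the reactant? You count four substituents on this carbon: an ethyl group, a methylene that leads on to a ketone carbonyl bearing a trifluoromethyl group, the carbon C6, and the sulfur S1. And what sits on the sulfur? S1 carries a methyl group and the oxygen O7, drawn doubly bonded to it, and the drawing marks S1 as a stereocentre. Now look at C6. It is the methylene of a second ethyl group on C8, so it bears a methyl group and two hydrogens, and one of those hydrogens is named H6.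

Which bonds change? You lose two: C8-S1 breaks and C6-H6 breaks. One new bond appears, H6-O7, which joins the hydrogen from C6 to the sulfur's oxygen. C6-C8 rises to a double bond.

What do you have at the end? There are two molecules. The first is the alkene `C/[CH:6]=[C:8](/CC)CC(=O)C(F)(F)F`, in which C6 now bears a single hydrogen beside its methyl group. The second is `C[S:1][OH:7]`, in which O7 now bears the former H6 and is drawn with a single bond to the sulfur.

Gas phase, electronic energies, barriers from the reactant at its lowest located minimum; the geometries come from B3LYP-D3(BJ)/def2-SVP. 22.9 kcal/mol at B3LYP-D3(BJ)/def2-SVP, 34.4 kcal/mol at ωB97M-V/def2-TZVP: this step's barrier moves by +11.5 kcal/mol between the two. Its class, 121 steps computed alike, has a median of +12.1 kcal/mol for that change, with eight of ten from +10.0 kcal/mol to +14.5 kcal/mol: this step lies inside that span. The barrier at ωB97M-V/def2-TZVP of a next step computed alike is estimated by its barrier at B3LYP-D3(BJ)/def2-SVP with the class's median added, give or take 2.4 kcal/mol: among the steps counted the allowance covered eight of ten or more. Left as it stands, this step's 22.9 kcal/mol at B3LYP-D3(BJ)/def2-SVP lies 11.5 kcal/mol from its barrier at ωB97M-V/def2-TZVP; with the median added the sum reads 35.0 kcal/mol and misses by 0.6 kcal/mol: within the allowance. This step is itself among the 121 steps counted.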